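Student: If a paper quotes one barrier for this cycloaddition, how high is that barrier at the other levels?

Tutor: Let us start from the drawn structures. The diene is `N#C/[CH:4]=[CH:7]/[CH:3]=[CH2:1]`. Its carbon chain runs C1, C3, C7, C4, and the cyano group sits on C4, while C1 is an unsubstituted methylene end. The alkene partner is `COC(=O)[CH:2]=[CH2:6]`. Here the methyl ester group sits on C2, and C6 is the methylene end. In the product `COC(=O)[C@@H:2]1[CH2:1][CH:3]=[CH:7][C@@H:4](C#N)[CH2:6]1` two new bonds are drawn: C1-C2 forms and C4-C6 forms. So the ester-bearing carbon joins the free end of the diene, and the cyano-bearing carbon joins the free end of the alkene. Within the same step C1-C3, C7-C4 and C2-C6 each drop to a single bond, and C3-C7 rises to a double bond. At the saddle point the reacting atoms form a ring of six atoms, with the diene s-cis and the approach exo.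

Before any energy, the convention: barriers are counted from the separated molecules; unless something else is named they are given in electronic energy, in the gas phase, at B3LYP-D3(BJ)/def2-SVP. The saddle point and the minima on both sides were optimised at that level, and every other level is a single point on those geometries.

How high is the climb at the geometry's own level? The calculation finds a barrier in electronic energy above the separated molecules at B3LYP-D3(BJ)/def2-SVP in the gas phase that comes to 11.9 kcal/mol. Alongside it stands a reaction energy of -42.0 kcal/mol in electronic energy between the separate, relaxed molecules of the two sides at B3LYP-D3(BJ)/def2-SVP in the gas phase.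

What does the level of the same name but lacking the correction term give? There the step has a barrier in electronic energy above the separated molecules at B3LYP/def2-SVP//B3LYP-D3(BJ)/def2-SVP in the gas phase that comes to 21.6 kcal/mol, and a reaction energy of -33.3 kcal/mol in electronic energy between the separate, relaxed molecules of the two sides at B3LYP/def2-SVP//B3LYP-D3(BJ)/def2-SVP in the gas phase. Set against the starting level, in electronic energy in the gas phase, the change from B3LYP-D3(BJ)/def2-SVP to B3LYP/def2-SVP//B3LYP-D3(BJ)/def2-SVP raises the barrier, counted from the separated molecules, by 9.7 kcal/mol.

And the remaining level? For it the computed values are a barrier in electronic energy above the separated molecules at PBE0-D3(BJ)/def2-TZVP//B3LYP-D3(BJ)/def2-SVP in the gas phase that comes to 12.2 kcal/mol and a reaction energy of -46.1 kcal/mol in electronic energy between the separate, relaxed molecules of the two sides at PBE0-D3(BJ)/def2-TZVP//B3LYP-D3(BJ)/def2-SVP in the gas phase. As for the shift, in electronic energy in the gas phase, the change from B3LYP-D3(BJ)/def2-SVP to PBE0-D3(BJ)/def2-TZVP//B3LYP-D3(BJ)/def2-SVP moves the barrier, counted from the separated molecules, by 0.3 kcal/mol, which counts as about the same.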